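The reactant `C[S@+:2]([CH2:5][CH:8]=[CH2:4])[CH-:6]c1cccc(F)c1` has a sulfur, S2, with a formal positive charge and three carbon groups on it: a methyl group, the methylene carbon C5, and C6. C6, bonded directly to S2, has a formal negative charge, one hydrogen and a phenyl ring with a fluorine meta to the point of attachment. C5 is bonded to C8, which bears one hydrogen and is double-bonded to the terminal methylene carbon C4. The whole reaction as drawn is `C[S@+:2]([CH2:5][CH:8]=[CH2:4])[CH-:6]c1cccc(F)c1>>C[S:2][C@@H:6](c1cccc(F)c1)[CH2:4][CH:8]=[CH2:5]`. The step drawn here, read from left to right, is a [2,3]-sigmatropic rearrangement of an allylic sulfonium or ammonium ylide.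

The two carbons that become bonded are C6, the one with the negative charge, and C4, the terminal alkene carbon; as drawn in the reactant, they are linked through S2, C5 and C8. One bond forms, C4-C6, and one breaks, C5-S2. The double bond changes place: C4-C8 drops to a single bond, and C8-C5 rises to a double bond. The methyl group stays on S2, S2 stays bonded to C6, and the fluorinated ring takes part in none of these changes. The reactant is drawn with a defined configuration at S2 and none at C6.

The product `C[S:2][C@@H:6](c1cccc(F)c1)[CH2:4][CH:8]=[CH2:5]` is a neutral sulfide, with both formal charges gone. New in it are the C4-C6 bond and a terminal alkene, C8-C5. S2 now bears the methyl group and C6, while C6 is a stereocentre with a defined configuration, bearing S2, one hydrogen, the ring and the methylene carbon C4.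

Geometries from B3LYP-D3(BJ)/def2-SVP; on them electronic energies in the gas phase, barriers from the reactant at its lowest located minimum. Between B3LYP-D3(BJ)/def2-SVP and ωB97M-V/def2-TZVP this step's barrier moves by +3.7 kcal/mol: from 4.0 kcal/mol to 7.7 kcal/mol. The class's own record, 31 steps computed alike: a median move of +6.3 kcal/mol, eight of ten from +4.0 kcal/mol to +8.8 kcal/mol: this step lies under the lower end of that span. For a next step of this class computed alike: add the class's median to the barrier at B3LYP-D3(BJ)/def2-SVP and allow for 2.5 kcal/mol: in eight of ten or more of these steps the sum lay that near the barrier at ωB97M-V/def2-TZVP. This step's own sum, 10.3 kcal/mol, misses its barrier at ωB97M-V/def2-TZVP by 2.6 kcal/mol: more than the allowance; with nothing added the two barriers lie 3.7 kcal/mol apart; this step is one of the 31 steps counted.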